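Only the drawn structures, the bonds that change, the level and the medium lay before the forecaster; every number of the calculation stayed hidden. The reaction as drawn is `C[C:9](=[O:8])[N:4](C)[SiH2:3]c1cccc([N+](=O)[O-])c1>>C/[C:9]([O:8][SiH2:3]c1cccc([N+](=O)[O-])c1)=[N:4]\C`. The step drawn here, read from left to right, is a 1,3-shift of a silyl group from nitrogen to oxygen.

In the reactant, Si3 is bonded to N4, to two hydrogens and to a nitrophenyl ring. N4 also carries a methyl group and C9, while C9 carries a second methyl group and a double bond to O8. In the product, Si3 is bonded to O8, and the double bond joins C9 to N4. Si3-O8 forms and Si3-N4 breaks. N4-C9 rises to a double bond, and C9-O8 drops to a single bond. The two hydrogens, the ring with its nitro group and both methyl groups keep their bonds throughout.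

The forecaster reasoned that a single step would need silicon bound to N4 and O8 at once. It pictured a pentacoordinate silicon at the transition state. The forecaster thought that silicon should tolerate such a hypervalent arrangement well. It reasoned that the nitrophenyl ring would pull electrons from silicon and make it readier to accept the extra donor. The forecaster argued that the oxygen of the starting amide would be a good donor and would help the incoming bond. It judged that the partial breaking of a fairly strong silicon-nitrogen bond would work against these aids. The forecaster inferred a figure for the barrier from this balance.

The forecaster reasoned that the two ends should be close in stability, since the gain of a silicon-oxygen bond would roughly offset the lost conjugation of the amide. It concluded that the transition state should sit near the middle of the path. It expected the silicon-nitrogen bond to stretch there, and it expected the silicon-oxygen distance to be roughly as long.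

The calculation can now take these items one at a time, from the saddle point between the two structures onward. That saddle point has a single imaginary frequency of 208i cm-1. In the motion along this mode, Si3-O8 makes up 59% of the stretching of the two forming and breaking bonds in the imaginary mode, and Si3-N4 makes up 41% of the stretching of the two forming and breaking bonds in the imaginary mode.

How high is the climb to this point? Unless something else is named, an energy here is an electronic energy at B3LYP-D3(BJ)/def2-TZVP on geometries from B3LYP-D3(BJ)/def2-SVP in the gas phase and a barrier is counted from the reactant at its lowest located minimum. For this step the calculation gives a 13.0 kcal/mol barrier at B3LYP-D3(BJ)/def2-TZVP//B3LYP-D3(BJ)/def2-SVP in the gas phase, in electronic energy, above the reactant at its lowest located minimum. The blind forecast of 23.0 kcal/mol for the barrier in electronic energy above the reactant at its lowest located minimum at B3LYP-D3(BJ)/def2-TZVP//B3LYP-D3(BJ)/def2-SVP in the gas phase turned out 10.0 kcal/mol too high. For the passage from one end of the step to the other, the computed figure is a 3.8 kcal/mol reaction energy at B3LYP-D3(BJ)/def2-TZVP//B3LYP-D3(BJ)/def2-SVP in the gas phase, in electronic energy, between the reactant and the product, each at its lowest located minimum. At this level, the product lies somewhat further above the reactant than the forecast of two ends close in stability suggested.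

The geometry around silicon comes next. The bond that breaks starts from an Si3-N4 distance of 1.79 Å at the reactant end of the path, and the optimised structure of the saddle point has an Si3-N4 distance of 1.99 Å at the transition state. The forecast of 2.05 Å for Si3-N4 turned out 0.06 Å too long, which counts as a hit. The bond that forms comes in with an Si3-O8 distance of 1.94 Å. The forecast of 1.95 Å for Si3-O8 turned out 0.01 Å too long, which counts as a hit. This bond finishes with an Si3-O8 distance of 1.71 Å at the product end of the path.

Distances describe only the frame of the saddle point, so the electrons are the next question. The bond orders are of Wiberg's kind, in the IAO basis and the charges are IAO charges, at B3LYP-D3(BJ)/def2-SVP. The three atoms that take part in the shift carry the following charges, atom by atom. Si3 has 0.89 e on Si3 at the reactant end of the path and 0.92 e on Si3 at the transition state. N4 has -0.43 e on N4 at the reactant end of the path and -0.36 e on N4 at the transition state. O8 has -0.50 e on O8 at the reactant end of the path and -0.53 e on O8 at the transition state.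

How far have the bonds come on the way from one structure to the other? The two bonds at silicon show an Si3-O8 bond order of 0.44 and an Si3-N4 bond order of 0.49. The two bonds to C9 come with an N4-C9 bond order of 1.52 and a C9-O8 bond order of 1.30. Measured against the two ends of the path, Si3-O8 has covered 57% of the way to its product bond order, and Si3-N4 has covered 42% of the way to its product bond order. On average the two forming and breaking bonds stand at 49% of their change in bond order, with a synchronicity of 0.85 at the transition state. The blind forecast that the transition state would be central holds: the transition state is central.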